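Notes to self on the vinyl shift in `[H]/N=C/[CH:9]([C-:6]=[NH2+:4])[CH:3]=C>>[H]/N=C/[CH:9]=[C:6](/[CH:3]=C)[NH2:4]`. The forecaster thought of a 1,2-shift as soon as it saw the structures. As drawn, C9 in `[H]/N=C/[CH:9]([C-:6]=[NH2+:4])[CH:3]=C` carries three carbon groups: the imine arm, the vinyl group through C3, and C6. C6 bears the formal negative charge, and its neighbour N4 bears the formal positive one. On the way to `[H]/N=C/[CH:9]=[C:6](\[NH2:4])[CH:3]=C`, C9-C3 breaks and C6-C3 forms. C3 therefore moves from one end of the bond C6-C9 to the other. In the drawn product N4 is a plain amino group and no formal charges remain.

The forecaster reasoned that a vinyl group should migrate onto a neighbouring carbanion where an alkyl group would not, because its own double bond could take up the extra electrons while C3 bridges the two carbons. It pictured a bridged arrangement in which C3 would be partly bonded to both C9 and C6. The forecaster judged the lone pair on C6 to be only partly shared with N4 (a mistake: in this aminocarbene the shared pair comes from N4, and C6 keeps its own), so that C6 should stay nucleophilic. It reasoned that cancelling the two formal charges should supply a strong push, and that the climb should therefore stay below that of a neutral shift of the same kind. The forecaster expected a strongly energy-releasing step, so it expected the saddle point to sit on the reactant side. The old bond should then be stretched only moderately, the new one should still be long, and C3 was expected to lean toward C9.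

Now to the calculation, geometry before energy. Three of the four labelled atoms, C3, C6 and C9, form a ring at the saddle point, and N4 stands outside it. For reference, the optimised minima have C9-C3 measuring 1.51 Å at the reactant end of the path and C6-C3 measuring 1.47 Å at the product end of the path. At the top of the path the new bond comes out as C6-C3 measuring 1.62 Å at the transition state. On this distance, the forecast of 2.15 Å for C6-C3 was 0.53 Å too long. The old bond is found as C9-C3 measuring 1.68 Å. The forecast of 1.80 Å for C9-C3 was 0.12 Å too long, which counts as a hit.

Lengths alone do not say how far each bond has changed, so bond orders come next. A note on definitions: charges are IAO charges and bond orders are Wiberg bond orders in the IAO basis, at B3LYP-D3(BJ)/def2-SVP. The migrating carbon is tied to its two partners as C6-C3 with a bond order of 0.72 at the transition state and C9-C3 with a bond order of 0.65. The other two changing bonds appear as C6-N4 with a bond order of 1.31 and C6-C9 with a bond order of 1.20. In terms of progress, C6-C3 has made 66% of its change in bond order, while C9-C3 has made 35% of its change in bond order. Over the pair, the two forming and breaking bonds have made 50% of their change in bond order on average. Regarding where the saddle point lies on the path, the blind forecast that the transition state would be early does not hold: the saddle point is central.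

A quick look at charges, each atom in the reactant and then at the top. The carbanion carbon goes from C6 with a charge of -0.16 e at the reactant end of the path to C6 with a charge of -0.06 e at the transition state. The migrating carbon goes from C3 with a charge of -0.13 e at the reactant end of the path to C3 with a charge of -0.07 e at the transition state.

Energies come at the end of these notes. Convention for what follows: the level is ωB97M-V/def2-TZVP//B3LYP-D3(BJ)/def2-SVP in the gas phase and the energies are given in electronic energy, unless something else is named; a barrier is counted from the minimum at the reactant end of the path. Between the two minima the calculation finds a -39.6 kcal/mol reaction energy in electronic energy between the minima at the two ends of the path at ωB97M-V/def2-TZVP//B3LYP-D3(BJ)/def2-SVP in the gas phase. The climb to the three-atom ring amounts to a 32.4 kcal/mol barrier in electronic energy above the minimum at the reactant end of the path at ωB97M-V/def2-TZVP//B3LYP-D3(BJ)/def2-SVP in the gas phase. The blind forecast of 18.0 kcal/mol for the barrier in electronic energy above the minimum at the reactant end of the path at ωB97M-V/def2-TZVP//B3LYP-D3(BJ)/def2-SVP in the gas phase was 14.4 kcal/mol too low.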